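`CC(C)[C:8](C)=[C:6]=O.CO[C:9](C)=[C:3]=O`

Which bonds between C8, C6, C9 and C3 are made, and which are lost, in `CC(C)[C:8](C)=[C:6]=O.CO[C:9](C)=[C:3]=O>>CO[C@:9]1(C)[C:6](=O)[C@:8](C)(C(C)C)[C:3]1=O`?

As drawn, from left to right, this step is a [2+2] cycloaddition of two ketenes to a cyclobutane-1,3-dione.

Two bonds are new on the product side: C8-C3 and C6-C9. Each joins the substituted end of one ketene to the carbonyl carbon of the other. Neither partner loses a bond outright in the drawing: C8-C6 drops to a single bond, and C9-C3 drops to a single bond, each having been the carbon-carbon double bond of its ketene. On the left, the ketene `C[C:8](=[C:6]=O)C(C)C` carries a methyl group and an isopropyl group on C8, and C6 bears the oxygen. The ketene `CO[C:9](C)=[C:3]=O` carries a methyl group and a methoxy group on C9, and C3 bears the oxygen. On the right stands one molecule, `CO[C@:9]1(C)[C:6](=O)[C@:8](C)(C(C)C)[C:3]1=O`, with a four-membered ring of carbon atoms running C9, C6, C8, C3 and back to C9. C6 and C3 are its two ketone carbons, and they alternate around the ring with C8 and C9. C8 now has four carbon neighbours: C6, C3, the methyl carbon and the isopropyl carbon. C9 has three carbon neighbours, C6, C3 and its methyl carbon, plus the methoxy oxygen. The drawing fixes the configuration at both C8 and C9.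

All energies are electronic energies in the gas phase; one set of geometries, optimised at B3LYP-D3(BJ)/def2-SVP, serves both levels; a reaction energy is the difference between the separate, relaxed molecules of the two sides. This step's reaction energy reads -27.8 kcal/mol at B3LYP/def2-SVP and -37.3 kcal/mol at B3LYP-D3(BJ)/def2-SVP, a shift of -9.5 kcal/mol. Within the class, over 52 counted steps, the shift has its median at -7.3 kcal/mol; -7.9 kcal/mol to -5.2 kcal/mol holds eight of ten; not among those counted, this step lies under that span. For a further step in this class, the estimate of the reaction energy at B3LYP-D3(BJ)/def2-SVP is the value at B3LYP/def2-SVP less 7.3 kcal/mol; 2.1 kcal/mol is the margin, as far as that span reaches from the median; what the margin covers is the shift's spread among the counted steps, not the error of either level. Worked on this step, -27.8 kcal/mol less 7.3 kcal/mol makes -35.1 kcal/mol; the calculation at B3LYP-D3(BJ)/def2-SVP has -37.3 kcal/mol; the two values lie 2.2 kcal/mol apart, outside the margin.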